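`C[c:3]1[n:5][n:7](-c2ccc(C#N)cc2)[c:9](=O)[o:8]1`

Which molecules stand on each side of this step, and which bonds between its labelled atoms change? A methyl group sits on C3, a para-cyanophenyl group sits on N7, and C9 carries an exocyclic carbonyl oxygen; the step as drawn is `C[c:3]1[n:5][n:7](-c2ccc(C#N)cc2)[c:9](=O)[o:8]1>>C[C:3]#[N+:5][N-:7]c1ccc(C#N)cc1.O=[C:9]=[O:8]`. As drawn, from left to right, this step is a loss of carbon dioxide from a 1,3,4-oxadiazol-2(3H)-one to a nitrile imine.

The left side is one molecule, `C[c:3]1[n:5][n:7](-c2ccc(C#N)cc2)[c:9](=O)[o:8]1`, in which a five-membered ring carries a benzene ring through a carbon-nitrogen bond. In the heterocycle as drawn, O8 stands between C3 and C9, N5 is bonded to C3, and N7 is bonded to C9. C3-N5 is drawn as a double bond and C9-O8 as a single bond. The right side holds two separate molecules: the open chain `C[C:3]#[N+:5][N-:7]c1ccc(C#N)cc1` and the small molecule `O=[C:9]=[O:8]`. Two bonds break, C3-O8 and N7-C9, and these two cuts open the heterocycle at two places. No bond joins two atoms that stand apart on the left side. C3-N5 rises to a triple bond, and C9-O8 rises to a double bond. On the product side, C3 has two neighbours, the methyl carbon and N5. N5 bears a formal positive charge, and N7, bonded to N5 and to the aryl ring, bears a formal negative charge. C9 now stands between O8 and the former carbonyl oxygen, with a double bond to each.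

One set of geometries, optimised at B3LYP-D3(BJ)/def2-SVP, serves both levels; by reaction energy is meant the difference between the separate, relaxed molecules of the two sides; the energies are electronic, in the gas phase. This step's reaction energy is 43.7 kcal/mol at M06-2X/def2-TZVP and 46.9 kcal/mol at ωB97M-V/def2-TZVP: a shift of +3.2 kcal/mol. In this class, with 111 steps counted, the same change of level shifts the reaction energy by +2.5 kcal/mol in the median, by +1.6 kcal/mol to +3.8 kcal/mol in eight of ten; this step is among those counted and lies inside that span. Given a further step of the class, add 2.5 kcal/mol to the value at M06-2X/def2-TZVP, and the result estimates that step's reaction energy at ωB97M-V/def2-TZVP, with a margin of 1.3 kcal/mol (how far that span reaches from its median); what the margin covers is the shift's spread among the counted steps, not the error of either level. Worked on this step, 43.7 kcal/mol plus 2.5 kcal/mol makes 46.2 kcal/mol, against 46.9 kcal/mol at ωB97M-V/def2-TZVP, 0.7 kcal/mol away, inside the margin.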